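Read the drawing first: `O=C(C(F)(F)F)[C:9]([CH:7]=[C:1]=[O:3])=[O:2].C[C:5](C(F)(F)F)=[O:6]>>C[C@@:5]1(C(F)(F)F)[O:2][C:9](C(=O)C(F)(F)F)=[CH:7][C:1](=[O:3])[O:6]1`. In the chain, C1 carries O3 and is joined through C7 to C9. C9 carries the carbonyl oxygen O2 and, in this member, a trifluoroacetyl group. The ketone `C[C:5](=[O:6])C(F)(F)F` brings C5 and O6, with a methyl group and a trifluoromethyl group on C5. Two bonds form, O2-C5 and C1-O6. As drawn, O2-C9, C1-C7 and C5-O6 each drop to a single bond and C9-C7 rises to a double bond. The product as drawn, `C[C@]1(C(F)(F)F)OC(=O)C=C(C(=O)C(F)(F)F)O1`, has a six-membered ring.

The one change is on C9. The other member starts from `[O:3]=[C:1]=[CH:7][C:9](=[O:2])c1ccc(Cl)cc1`, with a 4-chlorophenyl group where the trifluoroacetyl group stood. C9 gains no new neighbour, but it sits right beside O2, an atom that takes on a new bond.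

The forecaster reasoned that the 4-chlorophenyl group would act as a mild donor into the carbonyl and keep O2 reasonably nucleophilic toward C5. It reasoned that the trifluoroacetyl group would pull density out of that carbonyl and make O2 a much poorer nucleophile. The forecaster judged that any gain at C1 would be small, and that the loss at O2 would be felt in full. The forecaster expected the 4-chlorophenyl member to have the lower barrier and guessed a size for the gap.

Unless something else is named, an energy here is an electronic energy at ωB97M-V/def2-TZVP on geometries from B3LYP-D3(BJ)/def2-SVP in the gas phase, and a barrier is counted from the separated molecules. The blind forecast that the 4-chlorophenyl member would have the lower barrier holds: the barrier in electronic energy above the separated molecules at ωB97M-V/def2-TZVP//B3LYP-D3(BJ)/def2-SVP in the gas phase for the trifluoroacetyl member, 4.8 kcal/mol, is higher than that for the 4-chlorophenyl member, 3.6 kcal/mol. On the size of the gap, the blind forecast of 2.0 kcal/mol for the gap by which the 4-chlorophenyl member would lie below the other, both barriers taken in electronic energy above the separated molecules at ωB97M-V/def2-TZVP//B3LYP-D3(BJ)/def2-SVP in the gas phase, came out 0.8 kcal/mol too large, which counts as a hit. In the calculation, the barrier in electronic energy above the separated molecules at ωB97M-V/def2-TZVP//B3LYP-D3(BJ)/def2-SVP in the gas phase of the trifluoroacetyl member lies 1.2 kcal/mol above that of the 4-chlorophenyl member.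

Now the two transition states, bond by bond. The bond orders are of Wiberg's kind, in the IAO basis, at B3LYP-D3(BJ)/def2-SVP. Start with O2-C5, which forms at the oxygen beside the changed group. The two members are about the same in the O2-C5 distance and the share of its change in bond order that O2-C5 has made, all at the transition state.

C1 stands two bonds away from C9, and O6 comes from the ketone. For the new bond between them, C1-O6 at the transition state of the 4-chlorophenyl member, 2.08 Å, is longer than that bond at the transition state of the trifluoroacetyl member, 1.98 Å. The share of its change in bond order that C1-O6 has made at the transition state of the 4-chlorophenyl member, 21%, is smaller than that at the transition state of the trifluoroacetyl member, 27%.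

Now each member's own pair of forming bonds. In the trifluoroacetyl member, C1-O6 at the transition state of the trifluoroacetyl member, 1.98 Å, is shorter than O2-C5, 2.11 Å. In the 4-chlorophenyl member, O2-C5 at the transition state of the 4-chlorophenyl member, 2.11 Å, and C1-O6, 2.08 Å, are about the same. There, at the transition state of the 4-chlorophenyl member, C1-O6 and O2-C5 are about equally far along. On the position along the path, the transition state is early in both members.

The end of the step comes next: the reaction energy in electronic energy between the separate, relaxed molecules of the two sides at ωB97M-V/def2-TZVP//B3LYP-D3(BJ)/def2-SVP in the gas phase for the trifluoroacetyl member, -27.8 kcal/mol, is higher than that for the 4-chlorophenyl member, -30.4 kcal/mol. The method behind the geometries has its own pair of figures: the barrier in electronic energy above the separated molecules at B3LYP-D3(BJ)/def2-SVP in the gas phase for the 4-chlorophenyl member, -2.6 kcal/mol, is lower than that for the trifluoroacetyl member, -1.0 kcal/mol.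

How does the barrier go with the C1-O6 distance at the transition state in this pair?

In this pair the lower barrier in electronic energy above the separated molecules at ωB97M-V/def2-TZVP//B3LYP-D3(BJ)/def2-SVP in the gas phase goes with the longer C1-O6 distance at the transition state.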